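Note to self, reading the drawing of `COC(=O)C[C:4]([C-:7](C#N)[N+:3](C)=[CH2:8])=[O:2]` going to `COC(=O)C[C:4]1=[C:7](C#N)[N:3](C)[CH2:8][O:2]1`: C7 carries a cyano group, N3 carries a methyl group, and C4 carries a methylene that links it to a methyl ester. As drawn, from left to right, this step is a ring closure of an acyl azomethine ylide to a 4-oxazoline. On the left stands one open-chain molecule with two formal charges, plus on N3 and minus on C7. N3 is double-bonded to C8, a terminal methylene end with two hydrogens and no other substituent. C4 is bonded to the negative carbon C7 and holds O2 as a ketone oxygen through a double bond. On the right stands one molecule as well, and it carries no formal charges. It holds a five-membered ring with one oxygen and one nitrogen among its members. The new bond is C8-O2: the methylene end joins the ketone oxygen, and this closes the ring. It is the one bond that forms, and the drawing shows no bond breaking outright. N3-C8 drops to a single bond. C4-O2 drops to a single bond as well, leaving O2 as a ring oxygen between C4 and C8. C7-C4 rises to a double bond inside the ring. For both reaction energies the reactant side's energy is taken off the product side's: a difference between the reactant and the product, each at its lowest located minimum; geometries, harmonic frequencies and energies are all computed at B3LYP-D3(BJ)/def2-SVP in the gas phase; the class is one in which one molecule becomes another. A correction of +1.1 kcal/mol leads from this step's reaction energy of -1.6 kcal/mol in electronic energy to -0.5 kcal/mol with zero-point energy. The correction is a change in zero-point energy, the energy that every vibration keeps even at absolute zero: no molecule is gained or lost here, so the correction reflects stiffer or softer vibrations, not more or fewer of them. Leaving the class aside and counting all 17,607 computed steps in which one molecule becomes another, none larger than 26 non-hydrogen atoms, the corrections have their median at 0.0 kcal/mol; -0.9 kcal/mol to +1.9 kcal/mol holds four in five; for any such step of a class not counted here the rule by the count of molecules lets the electronic reaction energy stand as the estimate; margin 1.9 kcal/mol. In this one class 55 steps are counted: median correction +1.1 kcal/mol, four fifths of them between +0.9 kcal/mol and +1.3 kcal/mol; this step lies inside that range. On a further step of the class the estimate of the reaction energy with zero-point energy is its electronic reaction energy plus 1.1 kcal/mol, with a margin of 0.2 kcal/mol (how far that range reaches from its median: at least four in five of the counted steps stay within that margin); neither margin says how accurate a reaction energy is at this level: each measures the spread of the correction. Worked on this step, the rule by the count of molecules keeps -1.6 kcal/mol; the calculation has -0.5 kcal/mol; the two lie 1.1 kcal/mol apart, inside the count's margin of 1.9 kcal/mol. With the class's median, -1.6 kcal/mol plus 1.1 kcal/mol, the estimate for this step, -0.5 kcal/mol, meets the computed value to the tenth; of the two the class's rule lands nearer.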